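Here is the step for today, so read it with me: `c1cc(ccc1C#N)Cn1c(C[N:6]([C@H]2Cc3c(cccc3)CN(c3ccccc3)C2=O)CCC[CH2:5][Br:9])cnc1>>c1ccc2c(C[C@H]([N+:6]3(Cc4cncn4Cc4ccc(cc4)C#N)[CH2:5]CCC3)C(=O)N(C2)c2ccccc2)c1.[Br-:9]`. The forecaster thought of ions at once: it reasoned that a neutral molecule would become a separated cation and anion, and that the gas phase would offer them no support. It expected that lack of support to raise the barrier.

As drawn, the step is a ring closure in which an amine displaces bromide from its own chain.

Now read the structures yourself. N6 bears a four-carbon chain, and the terminal carbon of that chain, C5, holds Br9. So N6-C5 forms and C5-Br9 breaks. In the product a five-membered ring surrounds a cationic nitrogen.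

What should ease this closure? The forecaster expected a five-membered closure to bring the nitrogen lone pair behind the carbon-bromine bond with only slight bending. It reasoned that a unimolecular step would pay a small entropy penalty. The forecaster judged bromide a good leaving group, and it expected the developing ammonium center to support the departing anion.

What stands against it? The forecaster argued that the branched lactam carbon and the imidazolylmethyl group on N6 would cost some energy. It expected the neighbouring lactam carbonyl to reduce the nucleophilicity of N6 slightly. It thought that the primary carbon C5 would keep that cost moderate.

And the transition state? The forecaster expected the carbon-bromine bond to be greatly stretched from its normal length. It reasoned that the forming nitrogen-carbon bond should be fairly advanced, since the ion pair would need strong nitrogen participation in the gas phase. It concluded with one figure for the barrier and one length for each bond.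

Now turn to the calculation. Counting starts at the minimum at the start of the path, in gas-phase free energy (298 K and 1 atm, Grimme's treatment of low modes). The neural network potential OrbMol v2 produced the energies and geometries.

How high is the climb? The computation gives a barrier of 27.9 kcal/mol. The blind forecast of 23.0 kcal/mol for the barrier proved 4.9 kcal/mol too low. For the step as a whole you can write down a reaction energy of 13.5 kcal/mol, from start to end of the path, with the products together as an ion pair. The barrier is that of a single starting conformer.

What about the geometry? Take the bond to bromine, where the optimised structures show C5-Br9 measuring 1.95 Å at the path's reactant end and C5-Br9 measuring 2.54 Å in the transition structure. The forecast of 2.55 Å for C5-Br9 came out 0.01 Å too long.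

GFN2-xTB provided the bond orders, of Wiberg's kind. On that scale you read a C5-Br9 bond order of 0.51 at the saddle and an N6-C5 bond order of 0.37.

And the nitrogen side? Here you find N6-C5 of length 1.52 Å in the path's last minimum and N6-C5 measuring 1.98 Å at the saddle. The forecast of 2.05 Å for N6-C5 came out 0.07 Å too long. The potential mimics ωB97M-V/def2-TZVPD. The reaction energy is uphill only because nothing solvates the ions in the gas phase: in a polar solvent such a ring closure runs downhill, to the ammonium salt.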